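As drawn in `C[N:8](N)[C:4](=O)[N:1]=[C:3](N)N>>C[N:8](N)[C:3](N)(N)[N:1]=[C:4]=O`, N8 carries a methyl group and an amino group, and C3 carries two amino groups. A carbon-nitrogen bond forms, a carbon-nitrogen bond breaks, a carbon-nitrogen single bond becomes a double bond and a carbon-nitrogen double bond becomes a single bond: this pattern the step shares with the other members of its class, steps that start from one molecule, all from a public data set, all recomputed alike. In the steps of one class the same bonds change and the same ones share an atom; the members have at most 10 non-hydrogen atoms. The reactant `C[N:8](N)[C:4](=O)[N:1]=[C:3](N)N` is an open chain: N8 is bonded to the carbonyl carbon C4, C4 to N1, and N1 by a double bond to C3. N1 stands between the two carbons and bears no hydrogen, and N8 bears none either. The substituted nitrogen N8, with its methyl and amino groups, passes from C4 to C3 across N1. N8-C4 breaks and N8-C3 forms. C3-N1 drops to a single bond, and C4-N1 rises to a double bond. At the saddle point the reacting atoms N8, C4, N1 and C3 form a ring of four atoms. The product `C[N:8](N)[C:3](N)(N)[N:1]=[C:4]=O` is an isocyanate: C4 now bears only N1 and the oxygen, each by a double bond, and C3 has become a saturated carbon bearing four nitrogens, namely N1, N8 and the two amino groups. On geometries from B3LYP-D3(BJ)/def2-SVP throughout: electronic energies in the gas phase, with barriers from the minimum at the reactant end of the path. At B3LYP-D3(BJ)/def2-SVP this step's barrier is 31.0 kcal/mol, at ωB97M-V/def2-TZVP 29.6 kcal/mol: a move by -1.4 kcal/mol. Eight of ten of the 116 steps of its class computed alike show a move between -3.4 kcal/mol and +0.4 kcal/mol, with a median of -1.3 kcal/mol: this step lies inside that span. Here the allowance outweighs the class's median move, -1.3 kcal/mol; for a next step computed alike expect the barrier at ωB97M-V/def2-TZVP within 2.1 kcal/mol of its barrier at B3LYP-D3(BJ)/def2-SVP plus the class's median: eight of ten or more of the counted steps lay inside. On this step itself the barrier at B3LYP-D3(BJ)/def2-SVP lies 1.4 kcal/mol from the one at ωB97M-V/def2-TZVP; the median added brings it to 29.7 kcal/mol, 0.1 kcal/mol away: within the allowance. This step belongs to the 116 steps counted.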